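Question: for the step `C=C(C)/C(N)=[C:1](\[NH2:6])[NH:9]C>>[H]/[N:6]=[C:1](\[C-](N)C(=C)C)[NH2+:9]C`, which bonds change, what does the saddle point look like, and how high is the barrier?

The reactant `C=C(C)/C(N)=[C:1](\[NH2:6])[NH:9]C` carries two nitrogen atoms on one carbon, C1. N6 is a primary amino nitrogen and bears H6. N9 is a secondary amino nitrogen with a methyl group. C1 is drawn with a double bond to a neighbouring carbon, and that carbon bears a further amino group and an isopropenyl group. In the product `[H]/[N:6]=[C:1](/[NH2+:9]C)[C-](N)C(=C)C` the former H6 sits on N9, which is drawn with a positive formal charge, and the neighbouring carbon is drawn with a negative one. Two bonds change as drawn: N6-H6 breaks and N9-H6 forms. C1-N6, single in the reactant, rises to a double bond in the product, and the double bond between C1 and the neighbouring carbon drops to a single bond. The reacting atoms N6, H6, N9 and C1 make a ring of four atoms at the saddle point.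

What would one expect from the structures alone? The forecaster reasoned that a hydrogen shift between two nitrogens on the same carbon would force a tight four-membered arrangement with a sharply bent geometry at the hydrogen. It reasoned that such shifts should be costly whatever the substituents. The forecaster thought that the product, with its separated charges and nothing around it to support them, should lie high above the reactant, so that the transition state would have to carry much of that charge separation. From the high product the forecaster inferred a late transition state, in which H6 would be closer to N9 than to N6, with both distances expected to be stretched beyond a normal bond. It reasoned that the forming bond should therefore be further along in bond order than the breaking one.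

Now the geometry of the saddle point. The calculation gives 1.27 Å for N9-H6 and 1.36 Å for N6-H6 at the transition state. On the forming bond: the forecast of 1.28 Å for N9-H6 is 0.01 Å longer than the calculated value and counts as a hit. On the breaking bond: the forecast of 1.36 Å for N6-H6 is exactly the calculated value and counts as a hit.

How far has each bond come? A word on terms is needed here: by bond order is meant the Wiberg bond order in the IAO basis, by charge the IAO charge, at B3LYP-D3(BJ)/def2-SVP on the data set's geometries. The calculation gives a bond order of 0.48 for N9-H6 at the transition state and a bond order of 0.40 for N6-H6. Expressed as shares of the whole change, N9-H6 stands at 54% of its change in bond order, and N6-H6 stands at 56% of its change in bond order. On the two changing bonds: the blind forecast that N9-H6 would be further along than N6-H6 at the transition state does not hold: at the transition state, N6-H6 and N9-H6 are about equally far along. The calculation also gives a synchronicity of 0.98 at the transition state, and the transition state is central. For the bond between carbon and the nitrogen that gives up its hydrogen, the calculation finds a bond order of 1.37 for C1-N6 at the transition state.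

Where does the charge sit in the four-membered ring? The calculation assigns a charge of -0.59 e on N6, a charge of 0.28 e on H6 and a charge of -0.27 e on N9.

Last, the energies. As a convention, energies are given in electronic energy at B3LYP-D3/TZVP in the gas phase, unless something else is named, and a barrier is counted from the reactant as the data set optimised it on its own. The RGD1 data set gives the energies, at B3LYP-D3/TZVP; ours, on the set's geometries, are the bond orders and charges, at B3LYP-D3(BJ)/def2-SVP; the set assigned the saddle point to this reaction with a trained classifier, and it reports no path followed from it at a DFT level. For the forward step the calculation gives a barrier of 45.1 kcal/mol in electronic energy at B3LYP-D3/TZVP in the gas phase (above the reactant as the data set optimised it on its own). On the barrier: the blind forecast of 46.0 kcal/mol for the barrier in electronic energy at B3LYP-D3/TZVP in the gas phase (above the reactant as the data set optimised it on its own) lies 0.9 kcal/mol over the calculated value and counts as a hit. Comparing the two sides, the calculation gives a reaction energy in electronic energy at B3LYP-D3/TZVP in the gas phase (between the molecules of the two sides, each as the data set optimised it on its own) that comes to 27.1 kcal/mol. For the way back the calculation gives a reverse barrier of 18.0 kcal/mol in electronic energy at B3LYP-D3/TZVP in the gas phase (above the product as the data set optimised it on its own).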